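`CC(C)(C)/[CH:8]=[CH:3]/[CH2:4][SiH:6](C)C>>CC(C)(C)[C@H:8]([SiH:6](C)C)[CH:3]=[CH2:4]`

`C[SiH:6](C)[CH2:4]/[CH:3]=[CH:8]/c1ccc(C#N)cc1>>C[SiH:6](C)[C@H:8](c1ccc(C#N)cc1)[CH:3]=[CH2:4]`

The two reactions drawn here belong to one class: read from left to right, each is a 1,3-silyl shift of an allylsilane.

Both reactions start from the same working parts. Silicon Si6 carries two methyl groups and one hydrogen, and it sits on the methylene carbon C4. C4 is joined to C3, and C3 is double-bonded to C8, which gives a three-carbon allyl unit with the silicon at its C4 end. The bond changes are the same in both reactions: Si6-C8 forms and Si6-C4 breaks. In the same step, C3-C8 drops to a single bond and C3-C4 rises to a double bond. Si6 keeps its two methyl groups and its hydrogen throughout.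

The one group that differs stands on C8. In the tert-butyl member it is a tert-butyl group, a carbon bearing three methyl groups. In the 4-cyanophenyl member it is a benzene ring with a cyano group at the ring position opposite C8. Either way, the group sits directly on an atom that gains a bond, the carbon that receives the silicon. Each product is again an allylsilane, now with a bare methylene end at C4. Its C8 holds four different groups: hydrogen, Si6, C3 and the member's own group.

No lower barrier is named where the two lie within 1.0 kcal/mol; both members' barriers are counted from the reactant at its lowest located minimum; the barriers are given in electronic energy, in the gas phase; no structure is optimised anew for either level: the geometries are those of B3LYP-D3(BJ)/def2-SVP.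

At M06-2X/def2-TZVP the barrier is 49.0 kcal/mol for the tert-butyl member and 44.6 kcal/mol for the 4-cyanophenyl member, a gap of 4.4 kcal/mol with the 4-cyanophenyl member as the lower.

The barriers at ωB97M-V/def2-TZVP are 49.9 kcal/mol for the tert-butyl member and 46.5 kcal/mol for the 4-cyanophenyl member: the two lie 3.4 kcal/mol apart, and the 4-cyanophenyl member has the lower barrier.

The change from M06-2X/def2-TZVP to ωB97M-V/def2-TZVP moves the tert-butyl member's barrier by +0.9 kcal/mol and the 4-cyanophenyl member's by +1.9 kcal/mol; the gap between the two, counted as the 4-cyanophenyl member's barrier less the tert-butyl member's, changes from -4.4 kcal/mol to -3.4 kcal/mol, by 1.0 kcal/mol.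

For the 245 pairs counted in this class, which 186 reactions make up, the sizes of the moves have these medians: 1.4 kcal/mol for a barrier, 0.2 kcal/mol for a gap; for eight of ten gaps the move is 0.6 kcal/mol or less; of the 153 pairs whose gap is called at M06-2X/def2-TZVP, the order at ωB97M-V/def2-TZVP is the same in 140, the reverse in none and too close to call in 13; this pair is among those counted.

With a further pair of the class in view, the gap at ωB97M-V/def2-TZVP is usually found within 0.6 kcal/mol of the gap at M06-2X/def2-TZVP; a single barrier is another matter: its median move, 1.4 kcal/mol, is at least twice the gap's, 0.2 kcal/mol; none of these numbers says how accurate either level is.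

Worked on this pair: a move of 1.0 kcal/mol, beyond the allowance of 0.6 kcal/mol; the pair's order holds: the 4-cyanophenyl member has the lower barrier at M06-2X/def2-TZVP and at ωB97M-V/def2-TZVP.

How often such an estimate holds was counted on some computed cases of the class; for further cases it may hold less often.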